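The ring of atoms in which the bonds change is assembled from the two partners of `CCC[N-:5]/[N+:4](C)=[N:1]/C.Cl[C:2]#[CH:7]>>CCC[N:5]1[N:4](C)[N:1](C)[C:2](Cl)=[CH:7]1`. As drawn, from left to right, this step is a 1,3-dipolar cycloaddition of an azimine to an alkyne. At the saddle point the reacting atoms form a ring of five atoms, which runs N1, N4, N5, C7, C2 and back to N1. One partner, `CCC[N-:5]/[N+:4](C)=[N:1]/C`, supplies a chain of three nitrogen atoms. As drawn, N5 at one end carries the formal negative charge and a propyl group. N4 in the middle carries the formal positive charge and a methyl group. N1 at the other end carries a methyl group and is doubly bonded to N4. The other partner, `Cl[C:2]#[CH:7]`, is chloroethyne: C2 and C7 are joined by a triple bond, C2 carries the chlorine atom, and C7 carries the hydrogen atom. Each end of the nitrogen chain meets one end of the triple bond. The new bond N1-C2 joins the methyl-bearing end of the chain to the chlorine-bearing carbon. The new bond N5-C7 joins the propyl-bearing end to the hydrogen-bearing carbon. Two bonds form in this way, both between nitrogen and carbon. N1-N4 drops to a single bond, and C2-C7 drops to a double bond. N5-N4 is drawn as a single bond on both sides of the arrow. No atom leaves either partner, and the product `CCC[N:5]1[N:4](C)[N:1](C)[C:2](Cl)=[CH:7]1` holds every atom of the two. Its ring runs N5, N4, N1, C2, C7 and back to N5. Every substituent stays on the atom that carried it in the partners. N1 is now bonded to its methyl group, N4 and C2. N5 is bonded to the methylene end of its propyl group, N4 and C7. C2 is bonded to chlorine, N1 and C7, and C7 to hydrogen, N5 and C2. As drawn, the product bears no formal charge on N4 or N5. Its three nitrogen atoms stand in an unbroken row, each with one alkyl group, and the chlorine atom sits on the ring carbon beside the methyl-bearing N1. At B3LYP-D3(BJ)/def2-SVP in the gas phase: electronic energies, counted from the complex of the two partners; a bond's progress is the share made of its change in Wiberg bond order between the path's two ends. 16.7 kcal/mol is the barrier, -48.9 kcal/mol the reaction energy. The saddle point in numbers: N1-C2 2.16 Å (bond order 0.33) and N5-C7 2.21 Å (bond order 0.31). The 158 steps of its class, computed alike, have a median of 30% for how far the two forming bonds have come at the saddle point, and eight of ten lie between 28% and 32%; here it is 30% on the mean: this step lies inside that span. Cut in two at their median reaction energy, -51.5 kcal/mol, these steps stand so: the more downhill half has its saddle points at a median of 29%, the other half at 30%: within a point of each other: in this class the two halves do not part; this step is of the less downhill half. Beside two other classes computed alike, from the most downhill on, each with its median reaction energy and the median of how far the bonds have come at its saddle points: this step's own class, 158 steps: -51.5 kcal/mol, 30%; 94 steps of the kind a six-electron ring closure of a dienylketene to a cyclohexa-2,4-dienone: -28.2 kcal/mol, 28%; 42 steps of the kind a Chugaev elimination: +2.6 kcal/mol, 45%. On a next step of this step's class allow for 2 points to either side of the class's median: eight of ten or more of its steps lie within that.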